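`CC(C)([O:1][C:2](=[O:3])[N:4]([CH2:6]c1ccc(/C=C/C(NO[C@H]2CCCCO2)=O)cc1)[CH2:5]c1ccccc1)C`

C2 carries the carbonyl oxygen O3 and the ester oxygen O1, and O1 leads to a tert-butyl group. N4 bears no hydrogen; its two further bonds go to the methylene carbons C5 and C6. C5 ends in a plain phenyl ring, and C6 ends in a benzene ring with a second substituent at its para position. That substituent is an alkene leading to a carbonyl and an amide nitrogen, whose oxygen sits on a tetrahydropyran ring at the carbon beside the ring oxygen. The full structure is `CC(C)([O:1][C:2](=[O:3])[N:4]([CH2:6]c1ccc(/C=C/C(NO[C@H]2CCCCO2)=O)cc1)[CH2:5]c1ccccc1)C`. The motion is a rotation around the bond from carbon to nitrogen of a carbamate. Which methylene carbon stands on the side of O3 at each end of the motion, and where do both stand halfway? How far does C2-N4 stretch, does N4 keep its three bonds in one plane, and do the bonds from C2 to its oxygens respond? Does a second bond turn along with the first? A neural network potential named OrbMol v2 gave energies and structures. C6 and C5 trade places: C6 is on the side of O3 in the form it leaves, C5 in the form it reaches. At the transition state both groups on N4 lean toward O3, one on each face of the carbonyl plane. In the form it leaves the torsion angle O3-C2-N4-C5 is about 170°, at the saddle point 65°, in the form it reaches about -10°. In the form it leaves the torsion O3-C2-N4-C6 is about -5°, at the transition state -68°, in the form it reaches about -175°. C2-N4 comes to 1.42 Å in the transition state, against 1.36 Å in the form it leaves and 1.36 Å in the form it reaches. The angle sum at N4 moves from 360° through about 340° in the transition state to 359°. C2-O3 is 1.22 Å in the form it leaves, 1.21 Å at the transition state and 1.21 Å in the form it reaches. At the transition state C2-O1 is 1.33 Å; it is 1.34 Å in the form it leaves and 1.35 Å in the form it reaches. A turn about N4-C5 comes with the motion. Every atom keeps its bonded partners along the whole path, and the energies follow from the same three points. Barriers start from the starting form, as gas-phase electronic energy, except where stated. The passage costs a barrier of 15.9 kcal/mol in electronic energy and a barrier of 16.9 kcal/mol in free energy at 298 K, low modes after Grimme. The barrier comes from one starting conformer. The end lies at 0.1 kcal/mol in electronic energy against the start, which counts as level. The potential aims to copy ωB97M-V/def2-TZVPD. In free energy at 298 K, end minus start is -0.1 kcal/mol. Just one of the two paths over the top was calculated.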